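I start with the drawing: `C[C:3]1=[CH:8][CH:13]=[C:12]([N+](=O)[O-])[CH2:11][CH2:6]1.[CH:9]#[CH:10]>>C[c:3]1[cH:8][cH:13][c:12]([N+](=O)[O-])[cH:11][cH:6]1.[CH2:9]=[CH2:10]`. C3 carries the methyl group and C12 carries the nitro group. The two hydrogens on the move sit on neighbouring ring carbons: H6 on C6, which is bonded to the methyl-bearing C3, and H11 on C11, which is bonded to the nitro-bearing C12. The other partner is the alkyne, with C9 and C10 joined by a triple bond.

The step drawn here, read from left to right, is a transfer of two hydrogens from a cyclohexadiene to an alkyne, drawn as one step.

I commit to the bookkeeping now. C11-H11 breaks. C6-H6 breaks. H11-C9 forms. H6-C10 forms. That makes two bonds broken and two formed. C11-C6 gains double-bond character. The six-membered ring is drawn as a benzene ring on the right, still with its methyl and nitro groups, and C9-C10 is drawn there as a double bond.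

That settles the structures. Now I have open questions. How high is the saddle point above the complex of the two partners? How far does that number differ from one level to the next? What happens to the reaction energy from level to level?

Here the level is B3LYP-D3(BJ)/def2-SVP in the gas phase, energies are told in electronic energy and a barrier is measured from the complex of the two partners, save where something else is named. I take the saddle point and the minima on both sides as optimised at B3LYP-D3(BJ)/def2-SVP. Every other level here is a single point on those structures.

My reference is a 27.0 kcal/mol barrier at B3LYP-D3(BJ)/def2-SVP in the gas phase, in electronic energy, above the complex of the two partners. I turn to the basis sets now. One calculation has a 29.2 kcal/mol barrier at B3LYP-D3(BJ)/6-31G(d)//B3LYP-D3(BJ)/def2-SVP in the gas phase, in electronic energy, above the complex of the two partners. The next has a 29.4 kcal/mol barrier at B3LYP-D3(BJ)/def2-TZVP//B3LYP-D3(BJ)/def2-SVP in the gas phase, in electronic energy, above the complex of the two partners. Two levels remain. One of them has a 23.8 kcal/mol barrier at PBE0-D3(BJ)/def2-SVP//B3LYP-D3(BJ)/def2-SVP in the gas phase, in electronic energy, above the complex of the two partners. The other has a 35.3 kcal/mol barrier at M06-2X/def2-TZVP//B3LYP-D3(BJ)/def2-SVP in the gas phase, in electronic energy, above the complex of the two partners.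

Now the reaction energy. I begin again with a -50.0 kcal/mol reaction energy at B3LYP-D3(BJ)/def2-SVP in the gas phase, in electronic energy, between the minima at the two ends of the path. Next I write down a -50.8 kcal/mol reaction energy at B3LYP-D3(BJ)/6-31G(d)//B3LYP-D3(BJ)/def2-SVP in the gas phase, in electronic energy, between the minima at the two ends of the path. Then comes a -49.1 kcal/mol reaction energy at B3LYP-D3(BJ)/def2-TZVP//B3LYP-D3(BJ)/def2-SVP in the gas phase, in electronic energy, between the minima at the two ends of the path. One remaining level brings a -50.3 kcal/mol reaction energy at PBE0-D3(BJ)/def2-SVP//B3LYP-D3(BJ)/def2-SVP in the gas phase, in electronic energy, between the minima at the two ends of the path. The other brings a -45.8 kcal/mol reaction energy at M06-2X/def2-TZVP//B3LYP-D3(BJ)/def2-SVP in the gas phase, in electronic energy, between the minima at the two ends of the path.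

Back to the barrier, for the shifts, in the same order. Starting with the basis sets, set against B3LYP-D3(BJ)/def2-SVP, B3LYP-D3(BJ)/6-31G(d)//B3LYP-D3(BJ)/def2-SVP raises the barrier, counted from the complex of the two partners, by 2.2 kcal/mol; both barriers are in electronic energy in the gas phase. For the next basis set, set against B3LYP-D3(BJ)/def2-SVP, B3LYP-D3(BJ)/def2-TZVP//B3LYP-D3(BJ)/def2-SVP raises the barrier, counted from the complex of the two partners, by 2.4 kcal/mol; both barriers are in electronic energy in the gas phase. Turning to the remaining two levels, set against B3LYP-D3(BJ)/def2-SVP, PBE0-D3(BJ)/def2-SVP//B3LYP-D3(BJ)/def2-SVP lowers the barrier, counted from the complex of the two partners, by 3.2 kcal/mol; both barriers are in electronic energy in the gas phase. Finally, set against B3LYP-D3(BJ)/def2-SVP, M06-2X/def2-TZVP//B3LYP-D3(BJ)/def2-SVP raises the barrier, counted from the complex of the two partners, by 8.3 kcal/mol; both barriers are in electronic energy in the gas phase.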